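Notes to self on the hydroxyl shift in `C[C:5]([C:6](=[O:2])[OH:3])=[C:7](O)O`, which ends as `C[C:5](=[C:6]=[O:2])[C:7](O)(O)[OH:3]`. Start with what sits where. C5 is the central carbon: it carries a methyl group, the acid carbon C6 and the carbon C7. C6 bears the carbonyl oxygen O2 and the hydroxyl oxygen O3. C7 is drawn with a double bond to C5 and has two hydroxyl groups of its own. In the product O3 sits on C7, which then holds three hydroxyl groups, and C6 is left with O2 and C5 only.

Bond bookkeeping from the drawings. C7-O3 forms. C6-O3 breaks. C7-C5 drops to a single bond. C6-C5 rises to a double bond. The reacting atoms C5, C6, O3 and C7 make a ring of four atoms at the transition state.

What would one guess from the structures alone? The forecaster pictured O3 bridging C6 and C7 across C5 in a four-membered arrangement, partly detached from both carbons. It reasoned that the pi system would have to reorganise at the same time, and it expected a very costly passage for that. The forecaster judged the product to be much worse off than the reactant, and it reasoned that a climb of that kind should put the transition state late. On the sequence, the forecaster expected C6-O3 to stretch before O3 closed in on C7, since in its view the cumulated unit would only appear as the oxygen departs. The forecaster thought the whole motion would be a single passage over one saddle, and it expected no intermediate.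

Conventions before any number: what follows is electronic energy at B3LYP-D3(BJ)/def2-SVP in the gas phase wherever nothing else is named, with each barrier counted from the minimum at the reactant end of the path. Also, by bond order is meant the Wiberg bond order in the IAO basis.

Now walk the path from the reactant end. The place to look at is the top, where O3 sits between its two carbons: at 40% of the stretch of the path in which the bonds change the electronic energy at B3LYP-D3(BJ)/def2-SVP in the gas phase is 57.2 kcal/mol above the minimum at the reactant end of the path, with C7-O3 at 1.91 Å (bond order 0.39), C6-O3 at 1.62 Å (0.62). Where on the path is that? The transition state comes at 40% of the stretch of the path in which the bonds change. On the position: the blind forecast that the transition state would be late does not hold: judged by how far the bond changes have come, the transition state is early.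

How high is the climb? The calculation gives a 57.2 kcal/mol barrier in electronic energy above the minimum at the reactant end of the path at B3LYP-D3(BJ)/def2-SVP in the gas phase. On the same geometries the calculation gives a 54.5 kcal/mol barrier in electronic energy above the minimum at the reactant end of the path at ωB97M-V/def2-TZVP//B3LYP-D3(BJ)/def2-SVP in the gas phase. On the height: the blind forecast of 58.0 kcal/mol for the barrier in electronic energy above the minimum at the reactant end of the path at B3LYP-D3(BJ)/def2-SVP in the gas phase came out 0.8 kcal/mol too high, which counts as a hit.

Next question: how do the two bonds to O3 stand relative to each other? At the top, C7-O3 and C6-O3 are about equally far along at the transition state. For the new bond, C7-O3 reaches half of its change at 48% of the stretch of the path in which the bonds change. For the old one, C6-O3 reaches half of its change at 50% of that stretch. On the sequence: the blind forecast that C6-O3 would change before C7-O3 along the path stays open: the calculation does not settle it.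

Then the shape of the profile: the forecast that the path would run in one stage holds: the path runs in one stage.

Finally the product end, where the thing to check is where O3 has settled and what the energy is there: at 98% of the stretch of the path in which the bonds change the electronic energy at B3LYP-D3(BJ)/def2-SVP in the gas phase is 35.5 kcal/mol above the minimum at the reactant end of the path, with C7-O3 at 1.43 Å (bond order 0.90), C6-O3 at 2.33 Å (0.05).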